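`C[C:2](C)=[S+:6][O-:9].[CH:7]#[CH:3]`

Two methyl groups sit on C2 of `C[C:2](C)=[S+:6][O-:9]`, and C2 is doubly bonded to S6, which carries a formal positive charge. S6 is bonded in turn to O9, which carries a formal negative charge. The other partner, `[CH:7]#[CH:3]`, has a triple bond C7-C3 with one hydrogen on each carbon. The chain C2, S6, O9 thus has a carbon at one end and an oxygen at the other, and each end meets one carbon of the triple bond: C2 meets C7, and O9 meets C3. Two bonds form, C2-C7 and O9-C3, so that `C[C:2]1(C)[CH:7]=[CH:3][O:9][S:6]1` contains a five-membered ring. In that ring C2-S6 is a single bond and C7-C3 is a double bond. At the transition state the reacting atoms likewise form a ring of five atoms.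

How high is the saddle point between these structures, and what does "the barrier" mean for it? Which number belongs to which kind of energy, and from which starting point is it counted? What follows is electronic energy at ωB97M-V/def2-TZVP on geometries from B3LYP-D3(BJ)/def2-SVP in the gas phase wherever nothing else is named, with each barrier counted from the separated molecules. On that footing the step has a 24.2 kcal/mol barrier in electronic energy above the separated molecules at ωB97M-V/def2-TZVP//B3LYP-D3(BJ)/def2-SVP in the gas phase.

Zero-point energy is the vibrational energy that a molecule retains even at absolute zero. With this term included, the step has a 25.5 kcal/mol barrier in electronic energy with zero-point energy above the separated molecules at ωB97M-V/def2-TZVP//B3LYP-D3(BJ)/def2-SVP in the gas phase. The next kind of energy brings a 24.4 kcal/mol barrier in enthalpy above the separated molecules at ωB97M-V/def2-TZVP//B3LYP-D3(BJ)/def2-SVP in the gas phase. The step then carries a 36.0 kcal/mol barrier in free energy (harmonic, 1 atm) above the separated molecules at ωB97M-V/def2-TZVP//B3LYP-D3(BJ)/def2-SVP in the gas phase. A separate treatment of the low modes brings a 36.0 kcal/mol barrier in free energy (low modes after Grimme, 1 atm) above the separated molecules at ωB97M-V/def2-TZVP//B3LYP-D3(BJ)/def2-SVP in the gas phase. The standard state is the remaining choice in this series, and changing it from the harmonic value above gives a 34.1 kcal/mol barrier in free energy (harmonic, 1 M) above the separated molecules at ωB97M-V/def2-TZVP//B3LYP-D3(BJ)/def2-SVP in the gas phase.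

From where does the count begin? Two partners offer two zeros. The second zero gives a 28.9 kcal/mol barrier in electronic energy above the complex of the two partners at ωB97M-V/def2-TZVP//B3LYP-D3(BJ)/def2-SVP in the gas phase. Its counterpart for the same standard state as the preceding value is a 32.1 kcal/mol barrier in free energy (harmonic, 1 M) above the complex of the two partners at ωB97M-V/def2-TZVP//B3LYP-D3(BJ)/def2-SVP in the gas phase. As for the gap between the two zeros, counted from the complex of the two partners the barrier in electronic energy at B3LYP-D3(BJ)/def2-SVP in the gas phase is 7.4 kcal/mol higher than counted from the separated molecules. The depth of the complex is no sharp number here: in a double-zeta basis close partners borrow each other's basis functions, and that lowers both the complex and the transition state by a few kcal/mol against the separated molecules.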